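The forecaster's first thought on seeing `CS[C:5]([O:3][CH2:4][C:2](C(C)=O)=[CH2:8])=[S:7]>>CS[C:5](=[O:3])[S:7][CH2:8][C:2](C(C)=O)=[CH2:4]` concerned the double bonds at the centre of the change. The forecaster reasoned that the carbon-oxygen double bond on the right would be considerably stronger than the carbon-sulfur double bond on the left. It concluded that the step should be strongly downhill, and it expected the saddle to lie early, closer to the reactant.

As drawn, from left to right, this step is a concerted [3,3] rearrangement of an O-allylic thiono compound to the S-allylic thiolo compound.

On the left, C5 bears a methylthio group, a double bond to S7 and a single bond to O3. From O3 the chain runs through the methylene C4 to C2, which carries an acetyl group and the terminal methylene C8. The S7-C8 bond forms and the O3-C4 bond breaks. C5-O3 rises to a double bond and S7-C5 drops to a single bond, while C4-C2 rises to a double bond and C2-C8 drops to a single bond.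

The forecaster reasoned that the acetyl group on C2 would stay conjugated with the alkene at both ends of the path. It argued that the pull of that group would slightly discourage positive charge on the allyl fragment as the carbon-oxygen bond stretched. It expected no lowering of the barrier from that group. The forecaster pictured a long S7-C8 bond at an early saddle, with a large sulfur atom and a bond that would only be beginning to form. It expected O3-C4 to be stretched beyond its normal length and to stop short of cleavage.

At the saddle point the six atoms of the ring lie roughly as in the chair form of cyclohexane. This saddle point has a single imaginary frequency of 414i cm-1, and the path runs in one stage. Its height needs a convention: unless something else is named, an energy here is an electronic energy at ωB97M-V/def2-TZVP on geometries from B3LYP-D3(BJ)/def2-SVP in the gas phase, and a barrier is counted from the minimum at the reactant end of the path. The step costs a barrier of 28.8 kcal/mol in electronic energy above the minimum at the reactant end of the path at ωB97M-V/def2-TZVP//B3LYP-D3(BJ)/def2-SVP in the gas phase. The blind forecast of 27.0 kcal/mol for the barrier in electronic energy above the minimum at the reactant end of the path at ωB97M-V/def2-TZVP//B3LYP-D3(BJ)/def2-SVP in the gas phase was 1.8 kcal/mol too low, which counts as a hit. The step as a whole comes to a reaction energy of -11.1 kcal/mol in electronic energy between the minima at the two ends of the path at ωB97M-V/def2-TZVP//B3LYP-D3(BJ)/def2-SVP in the gas phase.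

The geometry comes next. The optimised structures have S7-C8 at 1.84 Å at the product end of the path and S7-C8 at 2.50 Å at the transition state. The forecast of 2.55 Å for S7-C8 was 0.05 Å too long, which counts as a hit. On the oxygen side of the ring, the optimised structures have O3-C4 at 1.44 Å at the reactant end of the path and O3-C4 at 1.89 Å at the transition state. The forecast of 2.05 Å for O3-C4 was 0.16 Å too long.

One question remains, the place of the saddle along the path, and it calls for a convention of its own: the charges are IAO charges and the bond orders are of Wiberg's kind, in the IAO basis, at B3LYP-D3(BJ)/def2-SVP. Oxygen has -0.29 e on O3 at the reactant end of the path and -0.38 e on O3 at the transition state. Sulfur has -0.21 e on S7 at the reactant end of the path and -0.15 e on S7 at the transition state. The two bonds at C5 show a C5-O3 bond order of 1.42 and an S7-C5 bond order of 1.34. The two bonds at C2 show a C4-C2 bond order of 1.31 and a C2-C8 bond order of 1.49. The bonds that form and break show an S7-C8 bond order of 0.36 and an O3-C4 bond order of 0.43. The motion across the saddle has its own account: S7-C8 makes up 22% of the stretching of the two forming and breaking bonds in the imaginary mode, and O3-C4 makes up 78% of the stretching of the two forming and breaking bonds in the imaginary mode. In the computed bond orders, S7-C8 has made 36% of its change in bond order at the transition state, and O3-C4 has made 52% of its change in bond order. The two forming and breaking bonds have made 44% of their change in bond order on average, alongside a synchronicity of 0.82 at the transition state. The blind forecast that the transition state would be early does not hold: this is a central transition state.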